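What has to happen to the bonds in `C[C@H:2]1[CH:7]=[C:5](c2c(F)c(F)c(F)c(F)c2F)[O:9]1>>C/[CH:2]=[CH:7]/[C:5](c1c(F)c(F)c(F)c(F)c1F)=[O:9]`?

Start with O9-C2: this is the bond that breaks, and no bond forms between atoms that were apart in the drawing. As drawn, from left to right, this step is a four-electron ring opening of a 2H-oxete.

Take the left-hand molecule atom by atom. It holds a ring of four atoms, C2, C7, C5 and O9, and O9 is the one oxygen in that ring. C2 carries a methyl group and a hydrogen, and the drawing gives it a defined configuration as a stereocentre. C7 carries one hydrogen and is joined to C5 by a double bond. C5 carries a pentafluorophenyl group, a benzene ring with fluorine at all five free positions, and is singly bonded to O9.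

The right-hand molecule has the same atoms in an open chain: it is an isomer of the left-hand one, an unsaturated ketone with its carbonyl carbon at C5. O9-C5 rises to a double bond, C5-C7 drops to a single bond, and C7-C2 rises to a double bond. That double bond is drawn trans, with the methyl group and C5 on opposite sides. C2 now has three neighbours and is no stereocentre in the drawing.

Every barrier here is an electronic energy at B3LYP-D3(BJ)/def2-SVP; every structure stays as optimised in the gas phase; a solvent model changes the energy alone; the zero of every barrier is the reactant at its lowest located minimum. From a conductor-like polarizable continuum model of acetonitrile to the SMD (solvation model based on density) continuum model of acetonitrile this step's barrier goes from 21.8 kcal/mol to 22.1 kcal/mol, and the shift is +0.3 kcal/mol. Looking at all 318 counted steps of this class, this change of model moves the barrier by +0.3 kcal/mol in the median; +0.1 kcal/mol to +0.5 kcal/mol covers eight of ten steps; this step is one of the counted; it lies within that span. Turning to a further step of this class, its barrier in the conductor-like model of acetonitrile plus 0.3 kcal/mol stands for the one in the SMD model of acetonitrile, plus or minus 0.2 kcal/mol, the farthest that the span runs from its median; such a margin leaves each model's own error aside; the margin of this class is larger than half of its median shift (0.2 kcal/mol against 0.3 kcal/mol): in eight of ten counted steps the barrier shifts the same way, by +0.1 kcal/mol at one end and +0.5 kcal/mol at the other. Put to this step, the rule gives 21.8 kcal/mol plus 0.3 kcal/mol, or 22.1 kcal/mol: to the tenth the barrier computed in the SMD model of acetonitrile; had nothing been added, 0.3 kcal/mol would lie between the two.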